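`COC[C@H:5]1[CH2:1][CH:8]=[N:9]1`

A methoxymethyl group sits on C5, one of the four labelled atoms of the reaction `COC[C@H:5]1[CH2:1][CH:8]=[N:9]1>>COC/[CH:5]=[N:9]\[CH:8]=[CH2:1]`, and it is the one substituent besides hydrogen that any of these atoms carries. The molecule on the left is a four-membered ring of three carbons and one nitrogen, and the molecule on the right is an open chain. The step drawn here, read from left to right, is a four-electron ring opening of a 1-azetine. Going round the ring from C5, the next atom is C1, a methylene carbon with two hydrogens, then C8, a carbon with one hydrogen, then N9, which is bonded back to C5. The double bond of the ring lies between C8 and N9. C5 carries one hydrogen and the side chain, and it is drawn as a stereocentre. The side chain runs from C5 through a methylene carbon to an ether oxygen and ends in a methyl group; its atoms bear no labels, and none of its bonds changes. N9 carries neither hydrogen nor substituent on either side of the reaction. C1-C5 breaks, and the ring opens between the methylene carbon C1 and the substituted carbon C5. This is the one bond of the step that is lost, and no bond forms between atoms that were apart in the reactant. The other three changes are changes of order. C1-C8 rises to a double bond, and C1 becomes the methylene end of a terminal vinyl unit. N9-C5 rises to a double bond, and the side chain now stands on a carbon of a carbon-nitrogen double bond. C8-N9 drops to a single bond, and this single bond links the two double bonds of the chain. Every hydrogen stays on the atom that held it in the reactant, and C5 is drawn as a stereocentre on the left alone. The product reads along its chain as the methoxymethyl group, C5, N9, C8 and C1. At B3LYP-D3(BJ)/def2-SVP in the gas phase: electronic energies, counted from the minimum at the reactant end of the path; a bond's progress is the share made of its change in Wiberg bond order between the path's two ends. This step's barrier is 34.4 kcal/mol and its reaction energy -5.3 kcal/mol. At the saddle point C1-C5 measures 2.14 Å (bond order 0.56). The 284 steps of its class, computed alike, have a median of 46% for how far the breaking bond has come at the saddle point, and eight of ten lie between 44% and 50%; here it is 46%: this step lies inside that span. Cut in two at their median reaction energy, -6.2 kcal/mol, these steps part so: the more downhill half has its saddle points at a median of 45%, the other half at 47%: in this class the bonds have come less far at the saddle points of the more downhill steps; this step is of the less downhill half. From class to class: of the 87 classes computed alike, the third whose median reaction energies are the most downhill (-107.9 kcal/mol to -31.5 kcal/mol) has its classes' saddle points at a median of 27%, the middle third 39%, the third at the uphill end (-9.5 kcal/mol to +39.7 kcal/mol) 51%; this step's class, at -6.2 kcal/mol, is of the last third; for related steps textbooks know this direction, the more downhill the earlier the saddle point, as the Hammond postulate. In this step's class the bonds have come within 4 points of the class's median in eight of ten or more of the steps: so much to allow for on a next step of the class; less far the more downhill that next step is.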